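`c1ccc(CC[C:3](C[C@H]([OH:8])c2ccccc2)=[O:1])cc1.[RuH:5]<-1<-2<-3<-4<-5<-6([N](S(=O)(C)=[O:2])CC[NH2:6]1)<-[cH]1[cH]6[cH]5[cH]2[cH]3[cH]41`

The organic partner is a ketone whose carbonyl C3-O1 carries a phenylethyl group on one side and a phenylethyl group with a hydroxyl on its benzylic carbon on the other, and it sits against a ruthenium hydride complex: `c1ccc(CC[C:3](C[C@H]([OH:8])c2ccccc2)=[O:1])cc1.[RuH:5]<-1<-2<-3<-4<-5<-6([N](S(=O)(C)=[O:2])CC[NH2:6]1)<-[cH]1[cH]6[cH]5[cH]2[cH]3[cH]41>>c1ccc(CC[C@@H:3](C[C@H]([OH:8])c2ccccc2)[OH:1])cc1.[Ru:5]1<-2<-3<-4<-5<-6([NH:6]CC[N]1S(=O)(C)=[O:2])<-[cH]1[cH]2[cH]6[cH]5[cH]4[cH]31`. OrbMol v2 (a neural network potential) produced both energies and geometries. The two molecules form a single complex at the start and at the end. At the start Ru5 carries benzene and a mesylated ethylenediamine, and the same metal carries the hydride H5. What happens here is a transfer of two hydrogens, one from ruthenium and one from nitrogen, to a carbonyl group. By the drawing, C3-H5 and O1-H6 form, and Ru5-H5 and N6-H6 break.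

The forecaster had the drawing, the kind of step, the method and a note on the starting form, and no number. The forecaster reasoned that H5 and H6 would move to the carbonyl in a single asynchronous event, with the hydride running ahead, H5 lying between Ru5 and C3, and H6 staying mostly on N6 while strongly hydrogen-bonded to O1. It judged C3 only moderately electrophilic, as alkyl groups flanked the carbonyl and no aryl conjugation was lost or gained. It expected H8 to reach O2 or support O1, which would hold the substrate in place and slightly stabilise the developing alkoxide. It reasoned that the mesyl group weakened hydride donation a little but made H6 more acidic, that neutral benzene was a modest donor, and that a bound, hydrogen-bonded start therefore pointed to a low barrier. The forecaster judged the energy change slightly uphill: strong C3-H5 and O1-H6 bonds formed, yet an unsaturated metal amide remained, which gained some help from nitrogen lone-pair donation and from the alcohol's hydrogen bond to the metal-bound nitrogen, while aliphatic ketone reduction was more favourable than aryl ketone reduction. It took the hydride shift to be fairly late, with Ru5-H5 stretched only modestly.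

What did the calculation find? OrbMol v2 approximates ωB97M-V/def2-TZVPD, and a small network taught at this level on similar steps corrected the electronic energies. Zero-point energy is missing from the electronic energies, and a hydrogen moves in this step. The scale is gas-phase electronic energy, from the first minimum. The computation shows a saddle point 13.2 kcal/mol above the start and 8.8 kcal/mol for the reverse step. The start is one located arrangement of the partners, in one conformer, which need not be the lowest. Counted from the start, the final form is 4.4 kcal/mol higher. How did the forecast fare on these energies? The guess of 11.0 kcal/mol for the barrier lay 2.2 kcal/mol too low, and the forecast of 2.0 kcal/mol for the end minus the start was 2.4 kcal/mol too low.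

Where do the moving hydrogens stand in the calculated structure? The hydride still bridges metal and carbon at the saddle point, nearer to carbon, while the proton is on the move. C3-H5 measures 1.23 Å at the saddle, and at the transition state Ru5-H5 measures 1.82 Å. On C3-H5 at the saddle the forecaster offered 1.55 Å, which is 0.32 Å too long, and the forecast of 1.73 Å for Ru5-H5 at the transition state turned out 0.09 Å too short. At the transition state N6-H6 measures 1.18 Å, and at the transition state O1-H6 stands at 1.31 Å. The angle Ru5-H5-C3 measures 153° at the transition state, and at the saddle point the angle N6-H6-O1 comes to 167°. O1-C3 is 1.33 Å in the transition structure, and Ru5-N6 is 2.08 Å at the saddle. H8 is the hydroxyl hydrogen of the organic partner, and O2 is a sulfonyl oxygen of the mesyl group. At the start the contact H8···O2 is 2.0 Å, at the transition state 1.9 Å, at the end 1.9 Å.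

What remains open? No bond lengths are given for the start and the end, as too few were checked. A stop on the way, at an ion pair in which only the hydride has moved, is not ruled out by this method, and it would mean a second saddle point.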